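How high is the barrier of the step `COCc1ccc[n:5][c:3]1[N:4]=[N+:8]=[N-:7]>>COCc1ccc[n:5]2[c:3]1[n:4][n:8][n:7]2`, and how far does that number differ from level to level on the same optimised structures?

One bond has to be made, N5-N7, between the ring nitrogen N5 and the terminal azide nitrogen N7. None has to be broken as drawn; C3-N4, N4-N8 and N8-N7 stay in place and change only in order. The azide chain of N4, N8 and N7 stands on C3, and C3 is bonded to N5, so a ring closes. The product carries a five-membered ring fused to the six-membered ring of the reactant. The methoxymethyl group on the carbon next to C3 stays in place. The step drawn here, read from left to right, is an azide-tetrazole ring closure.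

The saddle point and the minima on both sides were optimised at B3LYP-D3(BJ)/def2-SVP, and each further level is a single point on those geometries. Three questions are open. How high is the barrier at the geometry's own level? What do the three further levels give for this saddle point? And how large is each shift against the geometry's own level?

Barriers are counted from the reactant at its lowest located minimum; unless something else is named they are given in electronic energy, in the gas phase, at B3LYP-D3(BJ)/def2-SVP. For the closure of the ring, the calculation gives a barrier of 20.0 kcal/mol in electronic energy above the reactant at its lowest located minimum at B3LYP-D3(BJ)/def2-SVP in the gas phase. The first single point yields a barrier of 21.3 kcal/mol in electronic energy above the reactant at its lowest located minimum at B3LYP/def2-SVP//B3LYP-D3(BJ)/def2-SVP in the gas phase. The second returns a barrier of 20.6 kcal/mol in electronic energy above the reactant at its lowest located minimum at M06-2X/6-31G(d)//B3LYP-D3(BJ)/def2-SVP in the gas phase. The third comes out at a barrier of 19.8 kcal/mol in electronic energy above the reactant at its lowest located minimum at PBE0-D3(BJ)/def2-TZVP//B3LYP-D3(BJ)/def2-SVP in the gas phase.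

Now the two ends of the step, `COCc1cccnc1N=[N+]=[N-]` and `COCc1cccn2nnnc12`. The geometry's own level yields a reaction energy of 0.1 kcal/mol in electronic energy between the separate, relaxed molecules of the two sides at B3LYP-D3(BJ)/def2-SVP in the gas phase. The single points, taken in the same sequence, begin with a reaction energy of 0.6 kcal/mol in electronic energy between the separate, relaxed molecules of the two sides at B3LYP/def2-SVP//B3LYP-D3(BJ)/def2-SVP in the gas phase. Next stands a reaction energy of -6.1 kcal/mol in electronic energy between the separate, relaxed molecules of the two sides at M06-2X/6-31G(d)//B3LYP-D3(BJ)/def2-SVP in the gas phase. Then comes a reaction energy of -5.8 kcal/mol in electronic energy between the separate, relaxed molecules of the two sides at PBE0-D3(BJ)/def2-TZVP//B3LYP-D3(BJ)/def2-SVP in the gas phase.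

That leaves the shifts of the barrier, level by level. Going from B3LYP-D3(BJ)/def2-SVP to B3LYP/def2-SVP//B3LYP-D3(BJ)/def2-SVP, in electronic energy in the gas phase, raises the barrier, counted from the reactant at its lowest located minimum, by 1.3 kcal/mol. Next, going from B3LYP-D3(BJ)/def2-SVP to M06-2X/6-31G(d)//B3LYP-D3(BJ)/def2-SVP, in electronic energy in the gas phase, moves the barrier, counted from the reactant at its lowest located minimum, by 0.6 kcal/mol, which counts as about the same. Lastly, going from B3LYP-D3(BJ)/def2-SVP to PBE0-D3(BJ)/def2-TZVP//B3LYP-D3(BJ)/def2-SVP, in electronic energy in the gas phase, moves the barrier, counted from the reactant at its lowest located minimum, by 0.2 kcal/mol, which counts as about the same.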